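Question: what barrier does the step below have at each level of theory, and how far does the number differ from level to level?

In `C[C:5]1(C)[C:3](=O)[CH:7]=[C:9]1c1cccnc1`, C3 carries the carbonyl oxygen, C5 carries two methyl groups, C7 carries one hydrogen and C9 carries a pyridine ring. C7 and C9 share the double bond of a four-membered carbon ring. The step as drawn is `C[C:5]1(C)[C:3](=O)[CH:7]=[C:9]1c1cccnc1>>C[C:5](C)=[C:9](c1cccnc1)[CH:7]=[C:3]=O`. The step drawn here, read from left to right, is an electrocyclic ring opening of a cyclobutenone to a vinylketene.

Reading across the arrow, C3-C5 breaks. C3-C7 rises to a double bond, and the oxygen stays on C3. C9-C5 rises to a double bond, which places the two methyl groups at one end of that bond and the pyridine ring at the other. C7-C9 drops to a single bond. The product `CC(C)=C(C=C=O)c1cccnc1` keeps the pyridine ring as its one ring.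

The saddle point and the minima on both sides were optimised at B3LYP-D3(BJ)/def2-SVP, and every other level is a single point on those geometries. Three things are open. What does each other level do to the barrier? What barrier stands at each level? What reaction energy goes with each?

As a convention, the level is B3LYP-D3(BJ)/def2-SVP in the gas phase and the energies are given in electronic energy, unless something else is named; a barrier is counted from the reactant at its lowest located minimum.

Start with the shifts. Set against B3LYP-D3(BJ)/def2-SVP, B3LYP/def2-SVP//B3LYP-D3(BJ)/def2-SVP moves the barrier, counted from the reactant at its lowest located minimum, by 0.5 kcal/mol, which counts as about the same, both in electronic energy in the gas phase. Three levels share one functional and differ in basis set, and they come next. In the first of these, set against B3LYP-D3(BJ)/def2-SVP, M06-2X/6-311+G(d,p)//B3LYP-D3(BJ)/def2-SVP raises the barrier, counted from the reactant at its lowest located minimum, by 2.4 kcal/mol, both in electronic energy in the gas phase. In the second, set against B3LYP-D3(BJ)/def2-SVP, M06-2X/6-31G(d)//B3LYP-D3(BJ)/def2-SVP raises the barrier, counted from the reactant at its lowest located minimum, by 3.2 kcal/mol, both in electronic energy in the gas phase. In the third, set against B3LYP-D3(BJ)/def2-SVP, M06-2X/def2-TZVP//B3LYP-D3(BJ)/def2-SVP raises the barrier, counted from the reactant at its lowest located minimum, by 2.1 kcal/mol, both in electronic energy in the gas phase. One level remains, and for it, set against B3LYP-D3(BJ)/def2-SVP, PBE0-D3(BJ)/def2-SVP//B3LYP-D3(BJ)/def2-SVP raises the barrier, counted from the reactant at its lowest located minimum, by 2.5 kcal/mol, both in electronic energy in the gas phase.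

Now the barriers themselves, in the same order: with the saddle point and the minima on both sides kept as optimised at B3LYP-D3(BJ)/def2-SVP, the barrier in electronic energy above the reactant at its lowest located minimum in the gas phase comes to 27.8 kcal/mol at B3LYP-D3(BJ)/def2-SVP, 28.3 kcal/mol at B3LYP/def2-SVP, 30.2 kcal/mol at M06-2X/6-311+G(d,p), 31.0 kcal/mol at M06-2X/6-31G(d), 29.9 kcal/mol at M06-2X/def2-TZVP and 30.3 kcal/mol at PBE0-D3(BJ)/def2-SVP.

The two ends of the step remain to be compared. For the open-chain product against the four-membered ring, the calculation has a 0.9 kcal/mol reaction energy in electronic energy between the separate, relaxed molecules of the two sides at B3LYP-D3(BJ)/def2-SVP in the gas phase. Next in the row stand a 1.4 kcal/mol reaction energy in electronic energy between the separate, relaxed molecules of the two sides at B3LYP/def2-SVP//B3LYP-D3(BJ)/def2-SVP in the gas phase and a 1.1 kcal/mol reaction energy in electronic energy between the separate, relaxed molecules of the two sides at M06-2X/6-311+G(d,p)//B3LYP-D3(BJ)/def2-SVP in the gas phase. Then come a 3.0 kcal/mol reaction energy in electronic energy between the separate, relaxed molecules of the two sides at M06-2X/6-31G(d)//B3LYP-D3(BJ)/def2-SVP in the gas phase and a 0.1 kcal/mol reaction energy in electronic energy between the separate, relaxed molecules of the two sides at M06-2X/def2-TZVP//B3LYP-D3(BJ)/def2-SVP in the gas phase. The row closes with a 5.0 kcal/mol reaction energy in electronic energy between the separate, relaxed molecules of the two sides at PBE0-D3(BJ)/def2-SVP//B3LYP-D3(BJ)/def2-SVP in the gas phase.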